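Partner A is `[CH:3]#[N+:8][NH-:1]`, which bears N1, C3 and N8, and partner B is `[CH2:4]=[C:5](C)C=O`, which bears C4 and C5. In partner A three atoms stand in a row: C3 carries one hydrogen and is drawn with a triple bond to N8, N8 carries a formal positive charge, and the terminal N1 carries one hydrogen and a formal negative charge. In partner B the reacting double bond joins an unsubstituted methylene end, C4, to C5, and C5 carries both a methyl group and an aldehyde group. The product `C[C@:5]1(C=O)[CH:3]=[N:8][NH:1][CH2:4]1` is a five-membered ring. To close it, C3-C5 forms and N1-C4 forms. In the drawn structures C3-N8 drops to a double bond and C5-C4 drops to a single bond. C5 ends as a carbon with four different neighbours, bonded to the methyl group, the aldehyde group, C3 and C4. The two ends of each partner differ, and this leaves several questions open. Do the bonds change in one stage or in two? How close have the two pairs of atoms come at the saddle point? Which partner hands electrons to the other? What does it cost to bend each partner into shape?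

On the course of the path, along the path the bonds change in one stage. The reacting atoms form a ring of five atoms at the saddle point, with the aldehyde's carbonyl group s-trans to the reacting double bond, and the optimised structure shows 2.39 Å for C3-C5 and 2.26 Å for N1-C4 at the transition state. For reference, the closed ring has C3-C5 at 1.54 Å at the product end of the path and N1-C4 at 1.47 Å. How much bonding do these distances carry? Here charges are IAO charges and bond orders are Wiberg bond orders in the IAO basis, at B3LYP-D3(BJ)/def2-SVP. By that measure C3-C5 stands at 22% of its change in bond order at the transition state, and N1-C4 stands at 30% of its change in bond order. Between the two ends of the path, this is an early transition state.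

The direction of electron flow is a question for the frontier orbitals: the gap from the HOMO of partner B to the LUMO of partner A at B3LYP-D3(BJ)/def2-SVP, 6.4 eV, is larger than the gap from the HOMO of partner A to the LUMO of partner B at B3LYP-D3(BJ)/def2-SVP, 4.8 eV. The charges point the same way, because partner A has given up 0.09 e of charge at the transition state.

Now the energies: energies are given in electronic energy at ωB97M-V/def2-TZVP//B3LYP-D3(BJ)/def2-SVP in the gas phase, unless something else is named, and a barrier is counted from the complex of the two partners. The cost of bending is divided unevenly, in that the electronic distortion energy of partner B at B3LYP-D3(BJ)/def2-SVP in the gas phase, 4.3 kcal/mol, is smaller than that of partner A, 12.2 kcal/mol. The contact between the bent partners returns an electronic interaction energy of -13.8 kcal/mol between the two distorted partners at the transition state at B3LYP-D3(BJ)/def2-SVP in the gas phase. The climb itself comes out in the calculation as a barrier in electronic energy above the complex of the two partners at ωB97M-V/def2-TZVP//B3LYP-D3(BJ)/def2-SVP in the gas phase that comes to 10.1 kcal/mol. Where does the step end? The ring closure finishes with a -58.0 kcal/mol reaction energy in electronic energy between the minima at the two ends of the path at ωB97M-V/def2-TZVP//B3LYP-D3(BJ)/def2-SVP in the gas phase.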